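In `Fc1cccc([CH2:6][OH:9])c1.C/[CH:4]=[N:1]/C>>Fc1cccc([CH:6]=[O:9])c1.C[CH2:4][NH:1]C`, the bonds to be made are H6-C4 and H9-N1, and the bonds to be broken are H6-C6 and O9-H9. The step drawn here, read from left to right, is an uncatalysed transfer of two hydrogens from an alcohol to an imine. The alcohol `[OH:9][CH2:6]c1cccc(F)c1` is a benzyl alcohol: C6 is bound to a carbon of the benzene ring, to O9 and to two hydrogens, one of them H6, while O9 bears H9. A fluorine stands on the ring, meta to the ring carbon that bears C6. The imine `C/[CH:4]=[N:1]/C` has C4 double-bonded to N1; C4 also bears a methyl group and one hydrogen, and N1 bears a methyl group. H6 passes from C6 to C4, and H9 passes from O9 to N1. C6-O9 rises to a double bond, which gives the aldehyde `[O:9]=[CH:6]c1cccc(F)c1`. C4-N1 drops to a single bond, which gives the amine `C[CH2:4][NH:1]C`. In this amine, N1 bears the former H9, a methyl group and an ethyl group, and C4 is the ethyl carbon that carries the former H6. Each barrier stands above the separated molecules; a solvent model enters by single points alone, on the geometries optimised in the gas phase; the level is B3LYP-D3(BJ)/def2-SVP throughout, and the kind of energy is electronic. The barrier of this step is 15.7 kcal/mol in the gas phase, 16.4 kcal/mol in a conductor-like polarizable continuum model of toluene; the shift with the change of medium is +0.7 kcal/mol. Taking the 167 counted steps of the class together, the median of the shifts is +0.8 kcal/mol, and +0.4 kcal/mol to +1.1 kcal/mol is the span of eight in ten; this step is one of the counted; it lies within that span. When a further step of the class is taken up, to get the barrier in the conductor-like model of toluene, add 0.8 kcal/mol to the one in the gas phase, plus or minus 0.4 kcal/mol, the span's greatest distance from the median; what the margin covers is the shift's spread among the counted steps, not a model's error. Carried out on this step, the rule gives 15.7 kcal/mol plus 0.8 kcal/mol, that is 16.5 kcal/mol, while the conductor-like model of toluene gives 16.4 kcal/mol, and that leaves 0.1 kcal/mol, inside the margin; the barrier in the gas phase, left as it is, lies 0.7 kcal/mol from the value computed in the conductor-like model of toluene. With the geometries unchanged, a better level, ωB97M-V/def2-TZVP, gives this step a gas-phase barrier of 26.3 kcal/mol.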